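Bonds to make and break in `CC[CH:2]=[C:5]=O.C1C[CH:7]=[CH:9]O1>>CC[C@H:2]1[C:5](=O)[C@@H:7]2CCO[C@H:9]12`: C2-C9 and C5-C7 form, while C2-C5 and C7-C9 each drop to a single bond. Nothing is cut outright, then: two double bonds each give up one bond, and two new single bonds appear.

Start with the partners. The ketene `CC[CH:2]=[C:5]=O` has C5 at the centre of its pair of adjacent double bonds, joined to C2 on one side and to oxygen on the other. C2 carries a hydrogen and the ethyl group. The other partner, the dihydrofuran `[CH:7]1=[CH:9]OCC1`, is a five-membered ring holding one oxygen and one double bond, C7-C9. C9 is bonded to the ring oxygen, and C7 is bonded to a ring methylene group.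

Now pair the ends. C5 goes to C7 and C2 goes to C9, so the carbonyl carbon ends up bonded to the ring carbon that has no oxygen on it, and the carbon with the ethyl group ends up bonded to the ring carbon that does.

The product `CC[C@H:2]1[C:5](=O)[C@@H:7]2CCO[C@H:9]12` shows the result: C2, C5, C7 and C9 make up a four-membered ring, a cyclobutanone, with the carbonyl at C5 and the ethyl group at C2. C7-C9 drops to a single bond and is shared by the new four-membered ring and the old five-membered ring, now saturated. The carbon-oxygen double bond at C5 stays as drawn. Three carbons of the product are drawn as stereocentres: C2, C7 and C9. Counting neighbours, C5 goes from two to three, and C2, C7 and C9 each go from three to four. What does this step cost?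

Energies are electronic, at B3LYP-D3(BJ)/def2-SVP; the barrier is counted from the complex of the two partners; each number in a solvent rests on single points at the gas-phase geometries and is set against the gas phase; 0.5 kcal/mol or less counts as about the same.

For this step the calculation gives a barrier of 17.9 kcal/mol in the gas phase.

The conductor-like model lowers the barrier by 6.4 kcal/mol in acetonitrile and lowers it by 3.3 kcal/mol in toluene.

SMD lowers the barrier by 6.5 kcal/mol in acetonitrile and lowers it by 3.2 kcal/mol in toluene.

The conductor-like model and SMD lie within 0.5 kcal/mol of each other in the barrier, for each solvent.

By charge is meant the IAO charge.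

The labelled atoms are, as drawn, C2 and C5 of the ketene and C7 and C9 of the dihydrofuran ring, and the bonds that change at them are C2-C9 and C5-C7, which form, and C2-C5 and C7-C9, each of which drops to a single bond.

At the transition state the labelled atoms bear 0.11 e less charge, signs aside, than at the reactant end of the path.

In every 100 steps computed alike whose labelled atoms bear over 0.10 e less charge, signs aside, at the transition state, acetonitrile in the conductor-like model lowers the barrier in 31, raises it in 33 and leaves it about the same in 36: this step belongs to the 31 with the lower barrier; in SMD acetonitrile lowers this step's barrier.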